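In `Fc1cc[c:5](-[c:7]2nc(CCO)[nH:2][c:4]2-[c:8]2[cH:1]cnc3[nH]c(c[c:6]32)-c2ccccc2)[cH:3]c1`, case A, an imidazole ring and a pyrrolopyridine are joined by the single bond C4-C8; the imidazole also carries a fluorophenyl ring and a hydroxyethyl chain, and the pyrrole part of the pyrrolopyridine carries a phenyl ring. In `c1nc2[c:17](cc1)[c:14](-[c:10]1[c:16](cs[cH:12]1)-[c:11]1cc(OC)c(OC)c(OC)c1)[cH:15]cc2`, case B, a thiophene ring and a quinoline are joined through C10-C14, and the thiophene also carries a trimethoxyphenyl ring. In `c1c(cccc1NC(Cn1[cH:22][c:23]([c:21](n1)-[c:20]1nc(ccc1)C)-[c:24]1[c:18]2ccccc2nc[cH:19]1)=O)F`, case C, a pyrazole ring and a quinoline are joined through C23-C24, with a methylpyridine on the pyrazole and, on a ring nitrogen, an acetamide arm ending in a fluorophenyl group.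

Both energies and geometries stem from OrbMol v2 (a neural network potential). Keep the drawings beside you as we go. In each the step is the passage of two joined aromatic rings through one plane.

Next to the axis of case A, C6 belongs to a fused ring, C1 bears a hydrogen, C7 bears an aryl ring and N2 bears a hydrogen. Going through the plane brings C7 of case A past C1 and N2 past C6, and where C7 of case A passes C1, C3···H1 closes to 2.50 Å in the transition structure. On the drawing, C3 sits on the fluorophenyl ring, and H1 sits on the pyridine part of the pyrrolopyridine. The angle between the two ring planes of case A moves from about 40° through 4° at the transition state to about 40°, and the group joined through C7-C5 of case A turns as well.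

Next to the axis of case B, C17 belongs to a fused ring, C15 bears a hydrogen, C16 bears an aryl ring and C12 bears a hydrogen. At the transition state C16 of case B faces C15 and C12 faces C17, and where C16 of case B passes C15, C11···H15 closes to 2.17 Å at the saddle point. Here C11 is the trimethoxyphenyl atom bonded to C16, and H15 sits on the carbocyclic ring of the quinoline. The twist about C10-C14 of case B moves from about 75° through 6° at the saddle point to about 70°, and C11-C16 of case B turns as well on the way.

Next to the axis of case C, C18 belongs to a fused ring, C19 bears a hydrogen, C21 bears an aryl ring and C22 bears a hydrogen. Going through the plane brings C21 of case C past C19 and C22 past C18, and where C21 of case C passes C19, the nearest approach is C20···H19 at 2.25 Å. Here C20 is the pyridine atom bonded to C21, and H19 sits on the nitrogen-bearing ring of the quinoline. The twist of one ring against the other of case C moves from about 75° through 0° at the transition state to about 55°, and a turn about C20-C21 of case C comes with the motion.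

Now your question: how do the three barriers rank?

Counting starts at the first minimum, with gas-phase electronic energy. The first entry is a 4.5 kcal/mol barrier for case A. Each barrier comes from one starting conformer only. The other entries are a climb of 9.8 kcal/mol to the saddle point for case C and a saddle point 14.9 kcal/mol above the start for case B. The potential imitates ωB97M-V with def2-TZVPD. End minus start of case A is 0.3 kcal/mol, too little to call one the lower. A single saddle point was located in each molecule, and others may exist. The end of case B lies at 0.0 kcal/mol against the start, which counts as level, and the end of case C lies 1.0 kcal/mol above the start. Ranked by rising barrier: case A, case C, case B. Look again at the quinolines: case B joins its quinoline through the carbocyclic ring, and case C joins its quinoline through the nitrogen-bearing ring. These molecules differ in more than the groups next to the axis.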